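Let us write the step on the board, `C[O:9][C:3]Cl.O=[N+]([O-])c1cccc([SiH3:2])c1>>C[O:9][C@H:3](Cl)[SiH2:2]c1cccc([N+](=O)[O-])c1`, and name what has to change: C3-Si2 forms, C3-H2 forms, and Si2-H2 breaks. On the left stands C3, a carbon that carries two groups, O9 with its methyl and a chlorine. Beside it stands a silane whose silicon, Si2, carries H2, two further hydrogens and a benzene ring with a nitro group in the meta position. In the product, C3 has four partners: O9, the chlorine, Si2 and the former H2. Si2 keeps its ring and its two other hydrogens.

The step drawn here, read from left to right, is an insertion of a singlet carbene into the Si-H bond of a hydrosilane.

The saddle point and the minima on both sides were optimised at B3LYP-D3(BJ)/def2-SVP, and every other level we use is a single point on those geometries. So we have questions to put up. How high does the saddle point stand above the two separated molecules at each level? How far apart do those numbers lie? What does each level say about the product?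

For the energies on this board, unless the sentence names something else, read every energy as electronic energy at B3LYP-D3(BJ)/def2-SVP in the gas phase and every barrier as measured from the separated molecules.

Two single-point levels remain, and we read them in the order their names suggest: first the one that shares its basis set with the geometry's level, then the one with a different functional and a different basis set. In the calculation, set against B3LYP-D3(BJ)/def2-SVP, B3LYP/def2-SVP//B3LYP-D3(BJ)/def2-SVP raises the barrier, counted from the separated molecules, by 8.5 kcal/mol; both barriers are in electronic energy in the gas phase. Turning to the second of the two, set against B3LYP-D3(BJ)/def2-SVP, M06-2X/6-311+G(d,p)//B3LYP-D3(BJ)/def2-SVP raises the barrier, counted from the separated molecules, by 10.2 kcal/mol; both barriers are in electronic energy in the gas phase.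

Those are the shifts, and now we write up the barriers themselves, with the geometry's own level at the head of the line. In the calculation, keeping the structures of the saddle point and of the minima on both sides as B3LYP-D3(BJ)/def2-SVP gave them, the barrier in electronic energy above the separated molecules in the gas phase is 8.0 kcal/mol at B3LYP-D3(BJ)/def2-SVP, 16.5 kcal/mol at B3LYP/def2-SVP and 18.2 kcal/mol at M06-2X/6-311+G(d,p).

We now leave the saddle point and look at the far end of the step, where C3 is bonded to Si2 and H2. The calculation gives the step a -64.4 kcal/mol reaction energy in electronic energy between the separate, relaxed molecules of the two sides at B3LYP-D3(BJ)/def2-SVP in the gas phase. Next comes a -58.0 kcal/mol reaction energy in electronic energy between the separate, relaxed molecules of the two sides at B3LYP/def2-SVP//B3LYP-D3(BJ)/def2-SVP in the gas phase. The final entry on our board is a -64.3 kcal/mol reaction energy in electronic energy between the separate, relaxed molecules of the two sides at M06-2X/6-311+G(d,p)//B3LYP-D3(BJ)/def2-SVP in the gas phase.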